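Start with what hangs on the reacting carbons. The diene `Cl[C:5]1=[CH:7][CH:2]=[CH:3]C1` is a five-membered ring with one saturated methylene carbon; its two double bonds run C5-C7 and C2-C3, joined by the single bond C7-C2. C5 carries a chlorine, while C3, the other end of the diene, carries only hydrogen. The alkene `COC(=O)[C:1](F)=[CH2:8]` is just as lopsided: C1 bears both a fluorine and a methyl ester group, and C8 is a plain methylene end.

In the product `COC(=O)[C@@:1]1(F)[C@@:5]2(Cl)C[C@H:3]([CH:2]=[CH:7]2)[CH2:8]1` the substituted ends have met. C5-C1 forms, which puts the chlorine-bearing carbon directly next to the carbon with fluorine and ester. C3-C8 forms between the two unsubstituted ends. As drawn, C5-C7 drops to a single bond, C2-C3 drops to a single bond, and C1-C8 drops to a single bond, whereas C7-C2 rises to a double bond. The result is a bridged bicyclic skeleton with the old methylene carbon as the bridge. At the saddle point the reacting atoms form a ring of six atoms, the diene is s-cis, which its own ring imposes, and the approach is exo.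

Anyone planning around this step wants a barrier height, and a barrier always belongs to some level of theory. How high does the saddle point stand at the level where it was located? What do the other levels give when they are applied as single points to the same optimised structures, saddle point and minima alike? How much heat is released according to each?

The convention comes before any energy: the level is B3LYP-D3(BJ)/def2-SVP in the gas phase and the energies are given in electronic energy, unless something else is named; a barrier is counted from the separated molecules. On its own geometries, the optimisation gives a 6.2 kcal/mol barrier in electronic energy above the separated molecules at B3LYP-D3(BJ)/def2-SVP in the gas phase. Keeping the basis set and changing the functional yields a 4.1 kcal/mol barrier in electronic energy above the separated molecules at PBE0-D3(BJ)/def2-SVP//B3LYP-D3(BJ)/def2-SVP in the gas phase. With the triple-zeta basis set one obtains an 8.3 kcal/mol barrier in electronic energy above the separated molecules at PBE0-D3(BJ)/def2-TZVP//B3LYP-D3(BJ)/def2-SVP in the gas phase. Next in the series stands a 13.4 kcal/mol barrier in electronic energy above the separated molecules at ωB97M-V/def2-TZVP//B3LYP-D3(BJ)/def2-SVP in the gas phase. The remaining single point returns a 16.0 kcal/mol barrier in electronic energy above the separated molecules at ωB97X-D/def2-TZVP//B3LYP-D3(BJ)/def2-SVP in the gas phase.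

Now the product side, in the same order. The geometry's own level finds a reaction energy of -29.6 kcal/mol in electronic energy between the separate, relaxed molecules of the two sides at B3LYP-D3(BJ)/def2-SVP in the gas phase. Then come a reaction energy of -38.7 kcal/mol in electronic energy between the separate, relaxed molecules of the two sides at PBE0-D3(BJ)/def2-SVP//B3LYP-D3(BJ)/def2-SVP in the gas phase and a reaction energy of -32.2 kcal/mol in electronic energy between the separate, relaxed molecules of the two sides at PBE0-D3(BJ)/def2-TZVP//B3LYP-D3(BJ)/def2-SVP in the gas phase. The two other single points give a reaction energy of -32.7 kcal/mol in electronic energy between the separate, relaxed molecules of the two sides at ωB97M-V/def2-TZVP//B3LYP-D3(BJ)/def2-SVP in the gas phase and a reaction energy of -28.2 kcal/mol in electronic energy between the separate, relaxed molecules of the two sides at ωB97X-D/def2-TZVP//B3LYP-D3(BJ)/def2-SVP in the gas phase.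

That leaves the differences in barrier, level by level. Set against B3LYP-D3(BJ)/def2-SVP, PBE0-D3(BJ)/def2-SVP//B3LYP-D3(BJ)/def2-SVP lowers the barrier, counted from the separated molecules, by 2.1 kcal/mol, both in electronic energy in the gas phase. Set against B3LYP-D3(BJ)/def2-SVP, PBE0-D3(BJ)/def2-TZVP//B3LYP-D3(BJ)/def2-SVP raises the barrier, counted from the separated molecules, by 2.1 kcal/mol, both in electronic energy in the gas phase. Set against B3LYP-D3(BJ)/def2-SVP, ωB97M-V/def2-TZVP//B3LYP-D3(BJ)/def2-SVP raises the barrier, counted from the separated molecules, by 7.2 kcal/mol, both in electronic energy in the gas phase. Set against B3LYP-D3(BJ)/def2-SVP, ωB97X-D/def2-TZVP//B3LYP-D3(BJ)/def2-SVP raises the barrier, counted from the separated molecules, by 9.8 kcal/mol, both in electronic energy in the gas phase.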